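At the reactant end of the path, every bond stands as drawn in the two partners, `O=[C:9]=[C:4](F)F` and `CO[C:7]#[CH:5]`. In the ketene, C9 bears the oxygen and is doubly bonded to C4, and C4 bears both fluorine atoms. In the alkyne, C7 bears the methoxy group and is triply bonded to C5, and C5 bears the one hydrogen. The step as drawn is `O=[C:9]=[C:4](F)F.CO[C:7]#[CH:5]>>CO[C:7]1=[CH:5][C:4](F)(F)[C:9]1=O`. As drawn, from left to right, this step is a [2+2] cycloaddition of a ketene with an alkyne to a cyclobutenone.

The drawn product, `CO[C:7]1=[CH:5][C:4](F)(F)[C:9]1=O`, contains a four-membered ring. Reading the labels across the arrow, C5 is now bonded to C4 and C7 to C9, so C4-C5 and C9-C7 are the two bonds that form. C4-C9 drops to a single bond. C7-C5 is drawn triple on the left of the arrow and double on the right. The oxygen stays on C9, the methoxy group on C7 and both fluorine atoms on C4, and C5 keeps its hydrogen. The drawing fixes which bonds change. It leaves open how high the barrier lies, where along the path the transition state stands and how the two new bonds share out the change. What follows rests on one calculated path for this one pair of partners.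

The energies and bond orders below need their terms. Throughout, the level is B3LYP-D3(BJ)/def2-SVP in the gas phase, the energies are given in electronic energy and a barrier is counted from the complex of the two partners, unless something else is named. For the bonds, the charges are IAO charges and the bond orders are of Wiberg's kind, in the IAO basis.

How high is the barrier? The calculation gives a barrier of 8.3 kcal/mol above the complex of the two partners, in electronic energy at B3LYP-D3(BJ)/def2-SVP in the gas phase. Beside it stands a barrier of 10.2 kcal/mol above the complex of the two partners, in electronic energy at ωB97M-V/def2-TZVP//B3LYP-D3(BJ)/def2-SVP in the gas phase.

Where on the path does the transition state lie? The transition state comes at 16% of the stretch of the path in which the bonds change. For the pairs C9 with C7 and C4 with C5, 16% into the stretch of the path in which the bonds change, the electronic energy at B3LYP-D3(BJ)/def2-SVP in the gas phase stands at 8.3 kcal/mol above the complex of the two partners; C4-C5 is 2.71 Å long (bond order 0.08), C9-C7 is 1.97 Å long (0.32). Which of the two new bonds has come further at that point? At the transition state, C9-C7 is further along than C4-C5. And how far have the bond changes come on average? Judged by how far the bond changes have come at the transition state, 20% on average (under 40% early, over 60% late), the transition state is early; the per cent of the stretch says where it lies on the way, which is another measure.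

Do the two new bonds change together or one after the other? Along the path C4-C5 lags behind C9-C7. C9-C7 is half changed at 22% of the stretch of the path in which the bonds change, and C4-C5 is half changed at 67% of that stretch. The path runs in two stages through a single transition state, with no minimum between them.

Attention now returns to C4-C5 and C9-C7: 100% into the stretch of the path in which the bonds change, the electronic energy at B3LYP-D3(BJ)/def2-SVP in the gas phase stands at 42.3 kcal/mol below the complex of the two partners; C4-C5 is 1.62 Å long (bond order 0.92), C9-C7 is 1.48 Å long (0.96). The path goes on beyond the point at 100% of that stretch: the energy there is still 36.4 kcal/mol above the minimum at the product end of the path. For the whole step, the calculation finds a reaction energy that comes to -78.7 kcal/mol between the minima at the two ends of the path, in electronic energy at B3LYP-D3(BJ)/def2-SVP in the gas phase.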